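Notes on a pair. The isopropyl member: `CC(C)[C:8](C)([CH3:4])[O:2][CH:9]=[O:1]>>CC(C)[C:8](C)=[CH2:4].[O:2]=[CH:9][OH:1]`. The phenyl member: `C[C:8](c1ccccc1)([CH3:4])[O:2][CH:9]=[O:1]>>C[C:8](c1ccccc1)=[CH2:4].[O:2]=[CH:9][OH:1]`.

The pair shown is made of two reactions of a single class: from left to right as drawn, an ester pyrolysis (syn elimination of an acid from a carboxylic or carbonic ester) each time.

Same in both: one ester molecule on the left-hand side, two molecules on the right-hand side. On the left, C8 carries four groups: a plain methyl group, the methyl carbon C4 with H4 on it, the ester oxygen O2, and the group that varies. O2 links C8 to the formyl carbon C9, and C9 is double-bonded to O1. On the right stand an alkene, with C4 as its methylene end and C8 as its other alkene carbon, and formic acid, made up of O2, C9, O1 and H4. Bond changes, for both members alike: H4-O1 is the new bond. H4-C4 breaks. C8-O2 breaks. C4-C8 rises to a double bond, O2-C9 rises to a double bond, and C9-O1 drops to a single bond. The one change between the members is the group on C8: an isopropyl group in the isopropyl member, a phenyl group in the phenyl member. On the left-hand side it stands directly on C8, an atom whose bonds change. On the right-hand side it stands on C8 of the alkene.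

The reaction energies compared are electronic ones, from the single level B3LYP-D3(BJ)/def2-SVP; right-hand side less left-hand side, taken between the separate, relaxed molecules of the two sides: that is either member's reaction energy; lower means further towards the negative; at 1.0 kcal/mol or less apart, two reaction energies are too close to call; in the solvent model no structure is relaxed again: reactants and products stand as optimised in the gas phase. For the reaction energy in the gas phase the calculation returns 20.6 kcal/mol for the isopropyl member and 17.9 kcal/mol for the phenyl member: the phenyl member is lower in reaction energy by 2.7 kcal/mol. In a conductor-like polarizable continuum model of acetonitrile, 17.5 kcal/mol is computed as the reaction energy of the isopropyl member, 15.2 kcal/mol as that of the phenyl member; the phenyl member's reaction energy is the lower of the two, by 2.3 kcal/mol. On paper, the phenyl member's reaction forwards and the isopropyl member's backwards add up to an exchange, whose energy is the phenyl member's reaction energy less the isopropyl member's. Between the gas phase and the conductor-like model of acetonitrile the shifts in reaction energy are -3.1 kcal/mol for the isopropyl member, -2.7 kcal/mol for the phenyl member; the difference was -2.7 kcal/mol and becomes -2.3 kcal/mol: a change of 0.4 kcal/mol. Within the class (156 counted pairs from 168 reactions), the median shift of a reaction energy is 2.9 kcal/mol in size, the median change of a difference 0.3 kcal/mol; eight in ten differences change by 0.6 kcal/mol or less; a lower member is named in the gas phase in 87 pairs; in the conductor-like model of acetonitrile that member stays lower in 75, gives way in none, and the call is too close in 12; this pair is part of that count. In the case of one more pair from this class, the difference in the gas phase serves as the estimate in the conductor-like model of acetonitrile, to within 0.6 kcal/mol eight times out of ten; of the 87 ranked pairs the ranking survives in 75; the 0.3 kcal/mol of a difference compares with 2.9 kcal/mol for a reaction energy on its own: at least double; whether the continuum model is right in itself, these counts do not say. The rule, applied to this pair, misses by 0.4 kcal/mol, within the 0.6 kcal/mol allowed; the ranking is the same both times: the phenyl member lies lower in the gas phase and in the conductor-like model of acetonitrile.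

How often such an estimate holds was counted on some computed cases of the class; for further cases it may hold less often.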